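Start with the drawings. The trimethylsilyl member is `C[Si](C)(C)[N:6]=[N+:2]=[N-:4].C/[CH:1]=[CH:8]\[N+](=O)[O-]>>C[Si](C)(C)[N:6]1[N:2]=[N:4][C@H:1](C)[C@@H:8]1[N+](=O)[O-]`, and the 4-methoxyphenyl member is `COc1ccc([N:6]=[N+:2]=[N-:4])cc1.C/[CH:1]=[CH:8]\[N+](=O)[O-]>>COc1ccc([N:6]2[N:2]=[N:4][C@@H:1](C)[C@H:8]2[N+](=O)[O-])cc1`. The alkene partner is the same in both: C8 carries the nitro group and C1 carries a methyl group. The azide partner differs in one place, the group on N6, which is trimethylsilyl in one reaction and 4-methoxyphenyl in the other. N6-C8 forms and N4-C1 forms in the same step, and a five-membered ring of three nitrogens and two carbons closes. The changed group therefore sits directly on an atom that gains a bond, and the other end of that new bond is the carbon with the nitro group. N4 lies at the opposite end of the azide chain, two bonds away from N6.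

That leaves several open questions. What does the swap on N6 do to the barrier? Does the new bond at N6 change its length at the transition state? Does the other new bond respond to the swap? Where does the charge on the two end nitrogens go?

For the energies, unless the sentence names something else, read every energy as electronic energy at ωB97M-V/def2-TZVP on geometries from B3LYP-D3(BJ)/def2-SVP in the gas phase and every barrier as measured from the separated molecules. In the calculation, going from the trimethylsilyl member to the 4-methoxyphenyl member lowers the barrier in electronic energy above the separated molecules at ωB97M-V/def2-TZVP//B3LYP-D3(BJ)/def2-SVP in the gas phase by 2.7 kcal/mol, from 20.1 kcal/mol to 17.4 kcal/mol.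

Now for the two transition states, each with a ring of five reacting atoms. By bond order is meant the Wiberg bond order in the IAO basis, by charge the IAO charge, at B3LYP-D3(BJ)/def2-SVP. The bond to look at next is N6-C8, the one on the nitrogen that carries the changed group. The optimised structures show that N6-C8 at the transition state of the trimethylsilyl member, 2.08 Å, is shorter than that bond at the transition state of the 4-methoxyphenyl member, 2.19 Å. Turning to the other new bond and the two carbons of the alkene, the two members are about the same in the N4-C1 distance, the charge on C8 and the charge on C1, all at the transition state.

Each member can also be read on its own. In the silyl case, N6-C8 at the transition state of the trimethylsilyl member, 2.08 Å, is longer than N4-C1, 1.98 Å. For the aryl case, N4-C1 at the transition state of the 4-methoxyphenyl member, 1.97 Å, is shorter than N6-C8, 2.19 Å, and at the transition state of the 4-methoxyphenyl member, N4-C1 is further along than N6-C8. Where does each saddle point sit along the path? Here the transition state of the trimethylsilyl member is central, while the transition state of the 4-methoxyphenyl member is early.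

Next comes the nitrogen that holds the changed group: the charge on N6 at the transition state of the 4-methoxyphenyl member, -0.16 e, is more positive than that at the transition state of the trimethylsilyl member, -0.40 e.

Where does the step end? With the five-membered ring closed, the reaction energy in electronic energy between the separate, relaxed molecules of the two sides at ωB97M-V/def2-TZVP//B3LYP-D3(BJ)/def2-SVP in the gas phase for the trimethylsilyl member, -30.2 kcal/mol, is higher than that for the 4-methoxyphenyl member, -33.8 kcal/mol.

Back at the transition state, the opposite end of the azide chain remains to be read: the charge on N4 at the transition state of the 4-methoxyphenyl member, -0.15 e, is more positive than that at the transition state of the trimethylsilyl member, -0.20 e.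

Does the charge on N4 at the transition state go along with the barrier here?

In this pair the lower barrier in electronic energy above the separated molecules at ωB97M-V/def2-TZVP//B3LYP-D3(BJ)/def2-SVP in the gas phase goes with the less negative charge on N4 at the transition state.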